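The bonds to make and break can be read straight off the drawing, `C[Si:7](C)(C)[C:5](CC#N)=[O:9]>>C[Si:7](C)(C)[O:9][C:5]CC#N`: Si7-O9 forms, Si7-C5 breaks, and C5-O9 drops to a single bond. As drawn, from left to right, this step is a 1,2-shift of silicon from carbon to oxygen in an acylsilane.

Take the left side the way a synthetic chemist takes any starting material, atom by atom. Si7 carries three methyl groups and has C5 as its fourth neighbour. C5 is the carbonyl carbon: it holds O9 by a double bond, Si7 by a single bond and a methylene group by a single bond. That methylene group carries the cyano group, which puts the cyano group one carbon away from C5. O9 is a terminal carbonyl oxygen, with C5 as its one neighbour.

Now the right side. Si7 still carries its three methyl groups, and its fourth neighbour is O9. O9 has two neighbours, Si7 and C5, with a single bond to each. It is now the oxygen of a trimethylsilyloxy group sitting on C5. C5 has two neighbours, O9 and the methylene group, and is drawn with no formal charge: it is a carbene carbon.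

The bookkeeping is short. One molecule goes in and one comes out, with the same atoms on both sides and no second reagent in the drawing. The three reacting atoms are Si7, C5 and O9. C5 and O9 stay joined on both sides of the arrow, by a double bond on the left and a single bond on the right. The groups around them are drawn the same on both sides: the three methyl groups on silicon, and the methylene group on C5 with its two hydrogens and its cyano group. No hydrogen moves, and C5 bears none on either side. The whole change is confined to the silicon, the carbon that gives it up and the oxygen that takes it on.

A bond's progress is the share made of its change in Wiberg bond order from end to end of the path; the energies, electronic, in the gas phase, at B3LYP-D3(BJ)/def2-SVP, count from the minimum at the reactant end of the path. This step's barrier is 39.9 kcal/mol and its reaction energy +30.9 kcal/mol. At the saddle point Si7-O9 measures 1.91 Å (bond order 0.37) and Si7-C5 measures 2.06 Å (bond order 0.46). 50%: so far, on the mean, the two forming and breaking bonds have come at the saddle point; over 50 steps of the class, computed alike, the median is 56%, and the middle eight tenths run from 50% to 62%: this step lies at the lower edge of that span, within a point of its end. Up to a reaction energy of +32.5 kcal/mol, their median, these steps make up the less uphill half, with saddle points at a median of 51%; the other half at 58%: in this class the bonds have come less far at the saddle points of the less uphill steps; this step is of the less uphill half. Three classes, computed alike and ordered by their median reaction energies, each with that median and, behind it, the median of how far the bonds have come at its saddle points: 69 steps of the kind a 1,3-dipolar cycloaddition of a nitrile ylide to an alkyne: -89.7 kcal/mol, 17%; 399 steps of the kind a 1,3-dipolar cycloaddition of a nitrone to an alkene: -20.2 kcal/mol, 39%; this step's own class, 50 steps: +32.5 kcal/mol, 56%. Eight of ten or more of the steps of this step's class keep within 6 points of its median; allow for as much on a next step of the class; less far the less uphill that next step is.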